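The forecaster saw the two drawn molecules, the product, the list of bonds that change, and the level and medium of the calculation; it saw no energy, no length and no bond order. What the drawings show is plain enough. In the labelled reaction `F/[CH:6]=[CH:5]/[CH:3]=[CH2:7].O=C1C=CC(=O)[CH:4]=[C:2]1Cl>>O=C1C=CC(=O)[C@H:4]2[C@@H:6](F)[CH:5]=[CH:3][CH2:7][C@@:2]12Cl`, partner A is `[CH2:7]=[CH:3]/[CH:5]=[CH:6]/F`, which bears C3, C5, C6 and C7, and partner B is `O=C1C=CC(=O)[C:2](Cl)=[CH:4]1`, which bears C2 and C4. Partner A is an open chain of four carbons with a fluorine on C6 and an unsubstituted methylene end at C7. Partner B is a six-membered ring with two carbonyl groups, and its reacting double bond joins C4, which carries a hydrogen, to C2, which carries the chlorine. Two new bonds are needed to reach the product: C7-C2 forms and C6-C4 forms. In the drawn structures C3-C5 rises to a double bond. C7-C3 drops to a single bond, C5-C6 drops to a single bond, and C2-C4 drops to a single bond. The product `O=C1C=CC(=O)[C@:2]2(Cl)[CH2:7][CH:3]=[CH:5][C@H:6](F)[C@H:4]12` has a new six-membered ring fused to the old one, with chlorine on the ring-fusion carbon C2 and fluorine on the C6 position of the new ring.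

From these structures the forecaster reasoned toward four quantities. It thought of partner B as a good acceptor, and it reasoned that the chlorine would add to this by pulling electrons away. The forecaster judged partner A an ordinary chain whose fluorine should act as a weak lone-pair donor. That donation was expected to enlarge the orbital coefficient at the remote end, C7. The forecaster concluded that C7-C2 should be the tighter contact at the saddle point, and it expected C6-C4 to remain the more open one. For the barrier it expected a moderate value. The forecaster argued that the help from the chlorine would be offset by the cost of bonding at a substituted carbon and by some deactivation from the halogen on partner A. With a moderate barrier and a strong release of heat, the forecaster pictured a transition state of central position.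

The optimised saddle point is an endo arrangement in which the reacting atoms form a ring of six atoms, and it carries a single imaginary frequency of 452i cm-1. On the course of the reaction, the path has a single stage. The geometry comes next, beginning at the methylene end of partner A. The optimised structure has C7-C2 at 2.26 Å at the transition state. On this distance, the forecast of 2.12 Å for C7-C2 came out 0.14 Å too short, which counts as a hit. At the fluorine-bearing end the calculation finds C6-C4 at 2.16 Å. The forecast of 2.40 Å for C6-C4 came out 0.24 Å too long. Set side by side, C7-C2 at the transition state, 2.26 Å, is longer than C6-C4, 2.16 Å. The forecast that C7-C2 would be the tighter contact therefore does not hold. For reference, the finished ring shows C7-C2 at 1.54 Å at the product end of the path and C6-C4 at 1.53 Å.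

The electronic description needs a convention: charges are IAO charges and bond orders are Wiberg bond orders in the IAO basis, at B3LYP-D3(BJ)/def2-SVP. Between the two molecules, partner A has given up 0.19 e of charge at the transition state. As for the two contacts, the bond order of C7-C2 at the transition state, 0.34, and that of C6-C4, 0.38, are about the same. Measured against the whole change, on average the two forming bonds stand at 36% of their change in bond order at the transition state. Where the saddle point lies along the path is then settled: the blind forecast that the transition state would be central does not hold: this is an early transition state.

The energies remain, and their convention has to be fixed as well: the level is ωB97M-V/def2-TZVP//B3LYP-D3(BJ)/def2-SVP in the gas phase and the energies are given in enthalpy, unless something else is named; a barrier is counted from the separated molecules. The heat of reaction appears as a -42.2 kcal/mol reaction energy in enthalpy between the separate, relaxed molecules of the two sides at ωB97M-V/def2-TZVP//B3LYP-D3(BJ)/def2-SVP in the gas phase. A split of the electronic barrier at the level of the geometry is available, in which the 22.4 kcal/mol of electronic energy to distort partner A, the 12.1 kcal/mol of electronic energy to distort partner B and the electronic interaction energy of -25.7 kcal/mol between them add up to the barrier of 8.8 kcal/mol in electronic energy above the separated molecules at B3LYP-D3(BJ)/def2-SVP in the gas phase. The height depends on the method of the single-point energy: with the saddle point and the minima on both sides kept as optimised at B3LYP-D3(BJ)/def2-SVP, the barrier in enthalpy above the separated molecules in the gas phase comes to 9.6 kcal/mol at B3LYP-D3(BJ)/def2-SVP, 22.4 kcal/mol at B3LYP/6-31G(d), 14.5 kcal/mol at B3LYP-D3(BJ)/def2-TZVP, 13.0 kcal/mol at M06-2X/6-311+G(d,p) and 16.4 kcal/mol at ωB97M-V/def2-TZVP. With regard to that final value, the blind forecast of 16.0 kcal/mol for the barrier in enthalpy above the separated molecules at ωB97M-V/def2-TZVP//B3LYP-D3(BJ)/def2-SVP in the gas phase came out 0.4 kcal/mol too low, which counts as a hit.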